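`C/[CH:2]=[CH:7]\[CH2:8][O:3]/[CH:5]=[CH:4]/c1ccc(C(F)(F)F)cc1`

Let's begin with the ring of six atoms that the reacting atoms form at the saddle point: C2, C7, C8, O3, C5 and C4. Where do these atoms sit in the molecule? Here is the step as drawn: `C/[CH:2]=[CH:7]\[CH2:8][O:3]/[CH:5]=[CH:4]/c1ccc(C(F)(F)F)cc1>>C[C@H:2]([CH:7]=[CH2:8])[C@@H:4](c1ccc(C(F)(F)F)cc1)[CH:5]=[O:3]`. Walk along the reactant with me. C2 carries a methyl group and is double-bonded to C7. C7 is joined to C8, C8 to O3, O3 to C5, and C5 is double-bonded to C4, which carries the benzene ring with the trifluoromethyl group.

What has to change? Compare the two sides and you can read it off. C4-C2 forms, and O3-C8 breaks. C5-O3 rises to a double bond, and C8-C7 does too. C4-C5 and C7-C2 each drop to a single bond. As drawn, from left to right, this step is a Claisen-type [3,3]-sigmatropic rearrangement of an allyl vinyl or allyl aryl ether, sulfide or amine.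

The saddle point and the minima on both sides were optimised at B3LYP-D3(BJ)/def2-SVP in gas phase, and the ring at that saddle point is a chair. Three questions are open for you now. How high is the barrier? What do other levels give on these same structures? How far apart are those numbers?

Start with the convention: the level is B3LYP-D3(BJ)/def2-SVP in the gas phase, the energies are given in electronic energy and a barrier is counted from the reactant at its lowest located minimum, unless something else is named. On the optimised structures, the calculation gives a barrier of 25.1 kcal/mol above the reactant at its lowest located minimum, in electronic energy at B3LYP-D3(BJ)/def2-SVP in the gas phase. Now keep the structures and change the basis set: a single point gives a barrier of 23.7 kcal/mol above the reactant at its lowest located minimum, in electronic energy at B3LYP-D3(BJ)/def2-TZVP//B3LYP-D3(BJ)/def2-SVP in the gas phase. Next, change both the functional and the basis set, and a single point yields a barrier of 32.5 kcal/mol above the reactant at its lowest located minimum, in electronic energy at M06-2X/6-31G(d)//B3LYP-D3(BJ)/def2-SVP in the gas phase.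

What about the product end of the path? At the level of the geometries, you find a -11.2 kcal/mol reaction energy between the reactant and the product, each at its lowest located minimum, in electronic energy at B3LYP-D3(BJ)/def2-SVP in the gas phase. The first single point brings a -11.1 kcal/mol reaction energy between the reactant and the product, each at its lowest located minimum, in electronic energy at B3LYP-D3(BJ)/def2-TZVP//B3LYP-D3(BJ)/def2-SVP in the gas phase. The second brings a -12.2 kcal/mol reaction energy between the reactant and the product, each at its lowest located minimum, in electronic energy at M06-2X/6-31G(d)//B3LYP-D3(BJ)/def2-SVP in the gas phase.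

Back to the barrier, then, with the levels in the same order. What separates each single point from the level of the geometries? From B3LYP-D3(BJ)/def2-SVP to B3LYP-D3(BJ)/def2-TZVP//B3LYP-D3(BJ)/def2-SVP the barrier, counted from the reactant at its lowest located minimum, falls by 1.4 kcal/mol; both barriers are in electronic energy in the gas phase. From B3LYP-D3(BJ)/def2-SVP to M06-2X/6-31G(d)//B3LYP-D3(BJ)/def2-SVP the barrier, counted from the reactant at its lowest located minimum, rises by 7.4 kcal/mol; both barriers are in electronic energy in the gas phase.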